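Let us start with what is drawn on the board. One partner is `[CH2:8]=[CH:4]C`, an alkene whose inner carbon C4 carries a methyl group and one hydrogen, while C8 is the plain methylene end. The other partner is `O=[C:7]=[N:1]O`, in which C7 sits between an oxygen and N1, doubly bonded to each, and N1 in turn carries a hydroxyl group. The product is `C[CH:4]1[CH2:8][N:1](O)[C:7]1=O`, a ring of four atoms in which C7 keeps its carbonyl oxygen and N1 keeps its hydroxyl group. To get there, C4-C7 forms and C8-N1 forms. C4-C8 drops to a single bond, and N1-C7 drops to a single bond as well. At the saddle point the reacting atoms make up a ring of four atoms.

What would one say from the drawing alone? The forecaster reasoned that C7 is the electron-poor centre of its molecule, and it reasoned that the hydroxyl group makes N1 a poorer nucleophile. On the alkene side the forecaster thought that joining C7 to the inner carbon C4 goes against the natural polarity, which should add to the cost. It expected a single saddle point governed by the carbon-carbon bond. The forecaster pictured N1 swinging in to reach C8 only afterwards, so that the path would develop in two stages. The forecaster judged that the saddle point should lie about midway. The forecaster thought that an uncatalysed closure of such a small ring would be costly, and it expected the barrier to be correspondingly high.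

Now we walk the path, and we need our conventions on the board: the level is B3LYP-D3(BJ)/def2-SVP in the gas phase and the energies are given in electronic energy, unless something else is named; a barrier is counted from the complex of the two partners. For following the bonds, by bond order is meant the Wiberg bond order in the IAO basis.

Where along the way does the top of the hill stand? We find that the transition state lies at 37% of the stretch of the path in which the bonds change. Its height comes out as a 21.2 kcal/mol barrier in electronic energy above the complex of the two partners at B3LYP-D3(BJ)/def2-SVP in the gas phase. Right beside it we write the single-point value, a 22.6 kcal/mol barrier in electronic energy above the complex of the two partners at ωB97M-V/def2-TZVP//B3LYP-D3(BJ)/def2-SVP in the gas phase. As to that height, the blind forecast of 34.0 kcal/mol for the barrier in electronic energy above the complex of the two partners at B3LYP-D3(BJ)/def2-SVP in the gas phase lies 12.8 kcal/mol over the calculated value.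

Just past the top, the thing to look at is how each of the two new contacts stands: at 49% of the stretch of the path in which the bonds change the electronic energy at B3LYP-D3(BJ)/def2-SVP in the gas phase is 20.2 kcal/mol above the complex of the two partners, with C4-C7 at 1.63 Å (bond order 0.73), C8-N1 at 2.31 Å (0.36). On the sequence of the two bonds: the blind forecast that C4-C7 would change before C8-N1 along the path holds: along the path C4-C7 changes before C8-N1. The forecast that the transition state would be central holds: judged by how far the bond changes have come, the transition state is central.

What remains to check is the nitrogen end of the ring, and where the energy stands once the bond changes are done. In the calculation, at 100% of the stretch of the path in which the bonds change the electronic energy at B3LYP-D3(BJ)/def2-SVP in the gas phase is 5.0 kcal/mol below the complex of the two partners, with C4-C7 at 1.52 Å (bond order 0.91), C8-N1 at 1.63 Å (0.86). Concerning the overall shape of the route, the blind forecast that the path would run in two stages does not hold: the path has a single stage.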